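Let us put both partners on the board and read them as drawn. One is `N=[C:1]=[NH:6]`: the carbon C1 sits between two nitrogens, doubly bonded to each, and N6 carries one hydrogen. The other is `C=[C:9]=[CH:3][OH:2]`: C9 is the middle carbon of a cumulated pair of double bonds, with a terminal methylene end on one side and C3 on the other. C3 carries the hydroxyl group, whose oxygen is O2 and whose hydrogen is H2.

Now the product, `[H]/N=[C:1](\[C:9](=C)[CH:3]=[O:2])[NH2:6]`. A new bond C1-C9 forms. H2 changes its place: O2-H2 breaks, and N6-H2 forms. The rest we read from the drawing. C9-C3 drops to a single bond, C3-O2 rises to a double bond, and C1-N6 drops to a single bond. The methylene end keeps its double bond to C9, and the second nitrogen keeps its double bond to C1. If we trace the reacting atoms round, from C1 to C9, C3, O2, H2, N6 and back to C1, we have the ring of six atoms that the transition state closes.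

That leaves us three questions. Where on the path does the transition state lie? How high is it? And does H2 let go of O2 and take hold of N6 in one motion, or in two?

We need two conventions on the board. For the bonds, charges are IAO charges and bond orders are Wiberg bond orders in the IAO basis. For the energies, energies are given in electronic energy at B3LYP-D3(BJ)/def2-SVP in the gas phase, unless something else is named, and a barrier is counted from the complex of the two partners.

We walk the path from the reactant end, and we watch the carbon-carbon distance and the two bonds to H2. In the calculation, 4% into the stretch of the path in which the bonds change, the electronic energy at B3LYP-D3(BJ)/def2-SVP in the gas phase stands at 11.4 kcal/mol above the complex of the two partners; C1-C9 is 2.48 Å long (bond order 0.07), N6-H2 is 1.70 Å long (0.14), O2-H2 is 0.99 Å long (0.72).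

Next we look for the top. The calculation finds that the transition state comes at 39% of the stretch of the path in which the bonds change. The climb to it comes out as an 18.5 kcal/mol barrier in electronic energy above the complex of the two partners at B3LYP-D3(BJ)/def2-SVP in the gas phase. Beside it we write the second level's value for the same geometry, a 23.3 kcal/mol barrier in electronic energy above the complex of the two partners at ωB97M-V/def2-TZVP//B3LYP-D3(BJ)/def2-SVP in the gas phase.

What of the position of that saddle point in chemical terms? By the computed bond orders, judged by how far the bond changes have come, the transition state is early.

Now the hydrogen. It has one bond to give up and one to make, and the question is how the two are timed. On this, along the path O2-H2 and N6-H2 change together.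

Last we go past the top toward the product end and look at the same three bonds again, and at where the energy stands relative to our zero. On that side of the path, 74% into the stretch of the path in which the bonds change, the electronic energy at B3LYP-D3(BJ)/def2-SVP in the gas phase stands at 8.8 kcal/mol below the complex of the two partners; C1-C9 is 1.84 Å long (bond order 0.75), N6-H2 is 1.03 Å long (0.77), O2-H2 is 1.57 Å long (0.13).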